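Which new carbon-carbon bond is the shorter one at the transition state when this substrate meets the furan? The step as drawn is `[CH:3](=[CH:4]\C(O)=O)/CCCCCc1cccc2cncn21.o1[cH:7][cH:6][cH:8][cH:1]1>>C(c1n2c(ccc1)cnc2)CCCC[C@H:3]1[C@H:1]2O[C@@H:7]([C@@H:4]1C(O)=O)[CH:6]=[CH:8]2`. In kind, the step is a Diels-Alder reaction.

Read the left side. In the substrate, C4 and C3 are joined by a double bond, and each of them carries one hydrogen. C4 also carries the carboxylic acid group. C3 also carries a chain of five methylene groups that reaches a fused pair of rings with two nitrogen atoms in them. The furan is a five-membered ring in which the oxygen is bonded to C1 and C7, with C8 and C6 between them on the carbon side. C1, C8, C6 and C7 each carry one hydrogen. As drawn, C1-C8 and C6-C7 are the double bonds and C8-C6 is a single bond.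

Now the right side. C3-C1 forms and C4-C7 forms, and in the product the ring oxygen bridges C1 and C7. C4-C3 becomes single. C1-C8 and C6-C7 drop to single bonds, and C8-C6 becomes double.

C4-C7 is the new bond at the carbon with the acid group, and C3-C1 is the new bond at the carbon with the chain. Do these new bonds have equal lengths at the transition state, or is one of them shorter? How much double-bond character do the old double bonds keep there? Which molecule gives electrons, and which takes them? How high is the barrier, and where does the step finish? Both energies and geometries rest on a neural network potential named OrbMol v2. The potential mimics ωB97M-V/def2-TZVPD. Energies and geometries both carry a correction from a small network trained on like steps at the potential's target DFT level.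

Bond orders (Wiberg) and charges are those of GFN2-xTB. C4-C7 in the transition structure, 2.24 Å, is longer than C3-C1, 1.99 Å. Beside these lengths stand C3-C1 with a bond order of 0.46 at the saddle point and C4-C7 with a bond order of 0.29. Across the old double bond of the substrate, the structure has C4-C3 with a bond order of 1.40. Around the furan ring it has C1-C8 with a bond order of 1.28, C8-C6 with a bond order of 1.55 and C6-C7 with a bond order of 1.33.

Which molecule gives electrons here? The furan has given up electron density at the transition state, and the substrate has taken up electron density at the transition state.

The new bonds measure C3-C1 at 1.56 Å at the end of the path and C4-C7 at 1.56 Å at the end of the path.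

What does the step cost? Counting starts at the isolated molecules, in gas-phase electronic energy. The step has a 19.0 kcal/mol barrier. It finishes with a reaction energy of -13.7 kcal/mol, between the separate, relaxed molecules of the two sides. The barrier belongs to one initial conformer. The carbonyl group on the alkene lies under the diene (endo), and the other approach is not told here.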